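`CC[C@:8]1(C2CCCC2)[CH2:5][C:4](=O)[O:7]1>>CC[C:8](C1CCCC1)=[O:7].O=[C:4]=[CH2:5]`

`CC[C@@:8]1(c2cc(F)cc(F)c2)[CH2:5][C:4](=O)[O:7]1>>CC[C:8](c1cc(F)cc(F)c1)=[O:7].O=[C:4]=[CH2:5]`

As drawn, from left to right, either reaction is a [2+2] cycloreversion of a beta-lactone to a ketene and a carbonyl compound.

The single change between the two structures is the group on C8: the cyclopentyl member carries a saturated ring of five carbons there, and the 3,5-difluorophenyl member carries a phenyl ring with two fluorine atoms, each meta to the ring carbon bonded to C8. The rest of the drawing is common to both. Each reactant is a four-membered lactone whose ring consists of C8, C5, C4 and O7. C4 is the acyl carbon and carries the exocyclic carbonyl oxygen, O7 is the ring oxygen, C5 is a methylene carbon, and C8 is a quaternary carbon bearing an ethyl group beside the varied group. In each reaction two ring bonds break, C5-C8 and O7-C4; they are opposite sides of the ring, so the ring separates into two fragments. C5-C4 rises to a double bond, and C8-O7 rises to a double bond. No bond forms between atoms that were previously unbonded. The varied group is attached directly to C8, a reacting atom: C8 is one end of the breaking C5-C8 bond and one end of C8-O7. C8 and O7 end up as the carbonyl group of a ketone, which is ethyl cyclopentyl ketone for the cyclopentyl member and ethyl 3,5-difluorophenyl ketone for the 3,5-difluorophenyl member. Ketene, made up of C5, C4 and the carbonyl oxygen on C4, is the other product of both reactions.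

A gap is called only where it is larger than 1.0 kcal/mol; a barrier means, for both members, the height above the reactant at its lowest located minimum; every barrier below is an electronic energy in the gas phase; the geometries come from B3LYP-D3(BJ)/def2-SVP for both levels.

The barriers at B3LYP/def2-SVP are 51.2 kcal/mol for the cyclopentyl member and 49.6 kcal/mol for the 3,5-difluorophenyl member; the 3,5-difluorophenyl member's is the lower by 1.6 kcal/mol.

At B3LYP-D3(BJ)/def2-SVP the calculation gives 51.3 kcal/mol for the cyclopentyl member and 49.1 kcal/mol for the 3,5-difluorophenyl member; between the two lies a gap of 2.2 kcal/mol, the 3,5-difluorophenyl member being the lower.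

The change from B3LYP/def2-SVP to B3LYP-D3(BJ)/def2-SVP moves the cyclopentyl member's barrier by +0.1 kcal/mol and the 3,5-difluorophenyl member's by -0.5 kcal/mol; taken as the 3,5-difluorophenyl member's barrier less the cyclopentyl member's, the gap is -1.6 kcal/mol at B3LYP/def2-SVP and -2.2 kcal/mol at B3LYP-D3(BJ)/def2-SVP, a move of 0.6 kcal/mol.

With 88 pairs of 98 reactions of this class counted, by size, the median move is 0.6 kcal/mol for a barrier and 0.1 kcal/mol for a gap, and eight gaps of ten move by 0.4 kcal/mol or less; of the 66 pairs whose gap is called at B3LYP/def2-SVP, the order at B3LYP-D3(BJ)/def2-SVP is the same in 65, the reverse in none and too close to call in 1; this pair is one of those counted.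

Where a further pair of the class comes in, the gap at B3LYP/def2-SVP carries over to B3LYP-D3(BJ)/def2-SVP as it is, within 0.4 kcal/mol in eight cases of ten; a single barrier is another matter: its median move, 0.6 kcal/mol, is at least twice the gap's, 0.1 kcal/mol; these numbers are on the change of level alone, not on how true either level is.

This pair's gap moves by 0.6 kcal/mol, beyond the allowance of 0.4 kcal/mol; the order of the two holds, with the 3,5-difluorophenyl member the lower at B3LYP/def2-SVP as at B3LYP-D3(BJ)/def2-SVP.

How often such an estimate holds was counted on some computed cases of the class; for further cases it may hold less often.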